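`CC(=O)OC[C:2]1=[CH:1][C@H:7](C)[S:6](=O)(=O)[CH2:4]1>>CC(=O)OC[C:2](/[CH:1]=[CH:7]/C)=[CH2:4].O=[S:6]=O`

`C[C@@H:7]1[CH:1]=[C:2](c2ncco2)[CH2:4][S:6]1(=O)=O>>C/[CH:7]=[CH:1]/[C:2](c1ncco1)=[CH2:4].O=[S:6]=O`

Taken from left to right as drawn, each of the two reactions is a cheletropic loss of sulfur dioxide from a 3-sulfolene to a diene.

The single change between the two structures is the group on C2. The acetoxymethyl member carries an acetoxymethyl group there, bonded through its methylene carbon; the oxazol-2-yl member carries an oxazol-2-yl group, bonded through the ring carbon between its nitrogen and its oxygen. On the left of each reaction stands one molecule, a five-membered ring. In ring order its atoms are C2, C1, C7, S6 and C4, with a double bond between C1 and C2, a methyl group on C7 and two oxygens on S6. On the right stand two molecules: an open-chain diene and sulfur dioxide, the latter with S6 and its two oxygens. The same bonds change in both members. C7-S6 and C4-S6 are gone. C7-C1 rises to a double bond, C2-C4 rises to a double bond, and C1-C2 drops to a single bond. The changed group sits on C2 on both sides, an atom whose bonds change: C2 is one end of C1-C2 and of C2-C4, and it is next to C4, whose bond to S6 breaks. On the left C2 is a ring atom; on the right it is an inner carbon of the diene, with C4 as a methylene end.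

A reaction energy is, for both members, the difference between the separate, relaxed molecules of the two sides, left-hand side subtracted from right-hand side; neither the kind of energy nor the medium changes: each number is an electronic reaction energy in the gas phase; reactants and products keep the structures optimised at B3LYP-D3(BJ)/def2-SVP, at whichever level their energy is computed; which member has the lower, that is the more negative, reaction energy is said only for differences above 1.0 kcal/mol.

For the reaction energy at M06-2X/def2-TZVP the calculation returns 16.9 kcal/mol for the acetoxymethyl member and 18.6 kcal/mol for the oxazol-2-yl member: a difference of 1.7 kcal/mol, and the acetoxymethyl member lies lower.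

At ωB97M-V/def2-TZVP, 17.7 kcal/mol is computed as the reaction energy of the acetoxymethyl member, 19.1 kcal/mol as that of the oxazol-2-yl member; the acetoxymethyl member's reaction energy is the lower of the two, by 1.4 kcal/mol.

Subtracting the acetoxymethyl member's reaction energy from the oxazol-2-yl member's gives the energy of a formal exchange: the oxazol-2-yl member's reaction forwards, the acetoxymethyl member's backwards.

On going from M06-2X/def2-TZVP to ωB97M-V/def2-TZVP the reaction energy of the acetoxymethyl member shifts by +0.8 kcal/mol, the one of the oxazol-2-yl member by +0.5 kcal/mol; that takes the difference from +1.7 kcal/mol to +1.4 kcal/mol: a change of 0.3 kcal/mol.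

For 438 counted pairs from 294 reactions of the class, signs aside, the median is 0.9 kcal/mol for a reaction energy's shift and 0.2 kcal/mol for a difference's change, and 0.5 kcal/mol bounds the change in eight pairs out of ten; 333 pairs can be ranked at M06-2X/def2-TZVP, and at ωB97M-V/def2-TZVP the ranking is unchanged in 314, reversed in none and lost, as too close, in 19; this pair was itself counted for the class.

On a further pair from this class, the difference at ωB97M-V/def2-TZVP can be put equal to the one at M06-2X/def2-TZVP, a rule that is off by 0.5 kcal/mol or less eight times out of ten; of the 333 ranked pairs the ranking survives in 314; a difference changes by 0.2 kcal/mol in the median, a reaction energy on its own shifts by 0.9 kcal/mol: at least twice as much; the 0.5 kcal/mol reflects how the differences scatter, not how accurate either level is.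

This pair's own difference changes by 0.3 kcal/mol between the two settings, within the rule's 0.5 kcal/mol; the acetoxymethyl member stays the lower member, at M06-2X/def2-TZVP and at ωB97M-V/def2-TZVP.

How often such an estimate holds was counted on some computed cases of the class; for further cases it may hold less often.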